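On seeing the structures, the forecaster thought of a swap of partners between two nitrogen atoms inside one molecule. The reactant is `C#[C:5][NH:7]C[C:4](=O)[NH:9]C`, and the products are `O=[C:4]1C[NH:7]1` and `C#[C:5][NH:9]C`. Read off the drawings, four bonds change. N9-C5 forms and N7-C4 forms. N7-C5 breaks and N9-C4 breaks. The four reacting atoms, C4, N7, C5 and N9, make up a ring of four atoms at the transition state. In the first product N7 and C4 sit in a ring of three atoms with the methylene carbon, and C4 carries the carbonyl oxygen there.

The forecaster reasoned that this small cyclic amide would be a costly thing to make. It reasoned that the reactant would be the comfortable side, with an ordinary amide at C4 and N9. The forecaster concluded that the products should lie above the reactant in energy. The forecaster argued that the alkynyl carbon C5 would bridge two nitrogens poorly. It thought that the attack of N7 on C4 would spoil the amide while the link from C4 to N9 stretched. The forecaster judged a four-centred exchange of this kind to be expensive in itself, and it expected a very high barrier. The forecaster inferred that the energy cost of the products should push the transition state toward the product side, so that it expected a late one. It expected N9-C4 to be stretched and largely gone at that point. It expected the distance from N9 to C5 to be somewhat the shorter of the two, since it thought bonding to C5 would be well developed.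

The energies are electronic energies at B3LYP-D3/TZVP in the gas phase, each side as the set optimised it, each molecule on its own: the energies and the saddle point come from the RGD1 data set, which assigned the saddle point to this reaction with a trained classifier and reports no path followed from it at a DFT level. Ours are the bond orders (Wiberg, IAO basis) and the IAO charges, at B3LYP-D3(BJ)/def2-SVP on the set's geometries.

The geometry comes before the energies. The saddle point shows N9-C5 at 1.44 Å and N7-C4 at 1.77 Å and N7-C5 at 1.97 Å and N9-C4 at 1.61 Å at the transition state. On the two forming bonds, the calculation gives this comparison of bond orders: the bond order of N7-C4 at the transition state, 0.52, is smaller than that of N9-C5, 0.95. On the two breaking bonds: the bond order of N7-C5 at the transition state, 0.36, is smaller than that of N9-C4, 0.70. How far has each bond changed in this one picture? For the two bonds at C5, N9-C5 has made 80% of its change in bond order at the transition state, and N7-C5 has made 68% of its change in bond order. For the two bonds at C4, N7-C4 has made 44% of its change in bond order, and N9-C4 has made 44% of its change in bond order. Over the whole set, on average the four forming and breaking bonds stand at 59% of their change in bond order. The calculation also gives a synchronicity of 0.83 at the transition state.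

The charges on the two nitrogens are worth a look beside these shares. The calculation puts a charge of -0.48 e on N7 at the transition state and a charge of -0.11 e on N9.

Now the energies. For the forward step the calculation gives a 95.1 kcal/mol barrier above the reactant. For the step as a whole it gives a reaction energy that comes to 55.0 kcal/mol. For the way back it gives a reverse barrier above the separate products that comes to 40.1 kcal/mol.

That leaves the four verdicts, item by item. On the height of the climb: the blind forecast of 65.0 kcal/mol for the barrier came out 30.1 kcal/mol too low. On the bond from N9 to the alkynyl carbon: the blind forecast of 1.95 Å for N9-C5 at the transition state came out 0.51 Å too long. On the amide bond: the forecast of 2.05 Å for N9-C4 came out 0.44 Å too long. On the position of the saddle point: the blind forecast that the transition state would be late does not hold: the transition state is central.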